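Here is the problem on the board: `C[C@@:6]1([NH:8][C:2](=O)O)C[NH:7]1>>[H]/[N:8]=[C:6](\C)C[NH:7][C:2](=O)O`. How high is the barrier of this step, and how far apart are N7 and C6, C2 and N8, and N7 and C2 at the transition state? The convention for the answer is this: what follows is electronic energy at B3LYP-D3/TZVP in the gas phase wherever nothing else is named, with each barrier counted from the reactant as the data set optimised it on its own. The RGD1 data set reports no path followed from this saddle point at a DFT level; it assigned the saddle point to this reaction with a trained classifier; the energies, at B3LYP-D3/TZVP, are the set's own, and the bond orders and charges are ours, at B3LYP-D3(BJ)/def2-SVP on the set's geometries. The data set lists this step in the opposite direction: the side told here as the reactant is the one that it lists as the product, and the barrier told here is counted from the data set's own energies of the saddle point and of that side.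

We begin with the drawings. In the reactant, C6 is a ring carbon of a three-membered ring made of C6, a methylene carbon and N7. C6 also carries a methyl group and, outside the ring, N8. N8 in turn holds the carbamic acid carbon C2, which has its carbonyl oxygen and its hydroxyl group. In the product the small ring is gone. The methylene carbon keeps N7, and N7 now holds C2 with both of its oxygens. C6 keeps its methyl group, the methylene carbon and N8, and N8 is drawn with a double bond to C6 and a single hydrogen.

Setting the two drawings side by side, we read off the changes. N7-C6 breaks. C2-N8 breaks. N7-C2 forms. C6-N8 rises to a double bond. The hydrogen on N7 and the hydrogen on N8 each stay where they are, so the acid group is what changes hands between the two nitrogens.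

What kind of transition state does that call for? The reacting atoms are N7, C6, N8 and C2, and each is a neighbour of the next through a changing bond, so they form a ring of four atoms.

Now, what are the three distances in that ring? The calculation gives 1.76 Å for N7-C6 and 1.60 Å for C2-N8 and 1.67 Å for N7-C2 at the transition state.

How much bonding sits behind those distances? To fix the terms, charges are IAO charges and bond orders are Wiberg bond orders in the IAO basis, at B3LYP-D3(BJ)/def2-SVP on the data set's geometries. For the ring bond that opens, the calculation gives a bond order of 0.55 for N7-C6 at the transition state, and for the bond that releases the acid group a bond order of 0.73 for C2-N8. The new bond shows a bond order of 0.63 for N7-C2, and beside it stands a bond order of 1.24 for C6-N8.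

Where between the two sides does this saddle point stand? On the bonds as a group, on average the three forming and breaking bonds stand at 45% of their change in bond order, and the saddle point is central.

How high is the climb to this four-membered arrangement? The calculation gives a barrier of 52.0 kcal/mol in electronic energy at B3LYP-D3/TZVP in the gas phase (above the reactant as the data set optimised it on its own).

What does the opening of the small ring and the new double bond do to the balance of the two sides? The calculation gives a -22.1 kcal/mol reaction energy in electronic energy at B3LYP-D3/TZVP in the gas phase (between the molecules of the two sides, each as the data set optimised it on its own).

And the way back? For that the calculation gives a 74.2 kcal/mol reverse barrier in electronic energy at B3LYP-D3/TZVP in the gas phase (above the product as the data set optimised it on its own).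

Answer: a barrier of 52.0 kcal/mol in electronic energy at B3LYP-D3/TZVP in the gas phase (above the reactant as the data set optimised it on its own); N7-C6 at 1.76 Å and C2-N8 at 1.60 Å and N7-C2 at 1.67 Å at the transition state.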